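What sits on the reacting atoms can be read from the reaction as drawn: `C1C[C:7](=[O+:5][O-:1])C1.CC(=O)C(C)(C)[SH:8]>>CC(=O)C(C)(C)[S:8][C:7]1([O:5][OH:1])CCC1`. The step drawn here, read from left to right, is an addition of the S-H bond of a single thiol molecule across a carbonyl oxide, computed in the gas phase.

What are the two molecules on the left? One of them, `[O-:1][O+:5]=[C:7]1CCC1`, is built on a four-membered carbon ring. Its ring carbon C7 is doubly bonded to O5 and has a methylene group on either side. O5 carries O1; O5 has the formal positive charge and O1 the formal negative charge. The other molecule, `CC(=O)C(C)(C)[SH:8]`, has S8 bonded to H8 and to a carbon that bears two methyl groups and an acetyl group.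

What stands on the right? The right side is a single neutral molecule, `CC(=O)C(C)(C)[S:8][C:7]1([O:5][OH:1])CCC1`. Its ring carbon C7 bears a hydroperoxy group, attached through O5, and a sulfur substituent, attached through S8.

Which bonds are new, and which are gone? C7-S8 forms, joining the two molecules. S8-H8 breaks: H8 passes from S8 to O1, and O1-H8 forms. C7-O5 drops to a single bond. The formal charges on O5 and O1 are gone.

Each reaction energy is taken between the separate, relaxed molecules of the two sides; electronic energies in the gas phase are used throughout; the geometries come from B3LYP-D3(BJ)/def2-SVP and stay the same at both levels. For this step the calculation gives a reaction energy of -49.6 kcal/mol at B3LYP-D3(BJ)/def2-SVP and of -41.9 kcal/mol at B3LYP-D3(BJ)/def2-TZVP; that is a shift of +7.7 kcal/mol. In this class, with 92 steps counted, the shift has a median of +6.0 kcal/mol, eight of ten from +5.2 kcal/mol to +7.4 kcal/mol; this step, one of those counted, lies over that span. Given a further step of the class, the reaction energy at B3LYP-D3(BJ)/def2-TZVP is estimated as the one at B3LYP-D3(BJ)/def2-SVP plus 6.0 kcal/mol, usually to within 1.4 kcal/mol (how far that span reaches from its median); that margin is on the change of level alone. This step by the rule: -49.6 kcal/mol plus 6.0 kcal/mol comes to -43.6 kcal/mol; the calculation at B3LYP-D3(BJ)/def2-TZVP has -41.9 kcal/mol; the difference, 1.7 kcal/mol, is outside the margin; if the 6.0 kcal/mol is left out, the gap comes to 7.7 kcal/mol.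

How often such an estimate holds was counted on some computed cases of the class; for further cases it may hold less often.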